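This discussion concerns a single step, and the forecaster could see only part of it: the structures, the bonds that change, the level and the medium. It could see no energy, no length, no bond order and no charge from the calculation. The step as drawn is `C[Si](C)(C)[C:7]1=[CH:4][C:1](=O)[CH2:6]1>>C[Si](C)(C)[C:7]([CH:4]=[C:1]=O)=[CH2:6]`. As drawn, from left to right, this step is an electrocyclic ring opening of a cyclobutenone to a vinylketene.

The reactant is a four-membered ring that bears a carbonyl group and a trimethylsilyl group. Within that ring, C1 carries the carbonyl oxygen, C4 bears one hydrogen, C7 carries the silyl group, and C6 is the methylene. Reading across to the product, C1-C6 breaks, C1-C4 and C7-C6 each rise to a double bond, and C4-C7 drops to a single bond.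

The forecaster reasoned that the carbonyl at C1 would ease the break, because the emerging ketene should be well stabilized. It expected the barrier to lie beneath that of a simple cyclobutene. The forecaster expected the silyl group on C7 to ease the step slightly, and it reasoned that the effect would be secondary because the group stands on neither atom of the breaking bond. The forecaster also reasoned that the gain from breaking the ring would roughly balance the cost of forming the ketene. It concluded that the transition state should be neither clearly early nor late. The forecaster expected C1-C6 to be stretched at that point to a length where the new pi bonds would be partly formed.

The calculation can now be set against these points. What follows is electronic energy at ωB97M-V/def2-TZVP on geometries from B3LYP-D3(BJ)/def2-SVP in the gas phase wherever nothing else is named, with each barrier counted from the minimum at the reactant end of the path. The path has a single stage. For the climb, the calculation gives a barrier in electronic energy above the minimum at the reactant end of the path at ωB97M-V/def2-TZVP//B3LYP-D3(BJ)/def2-SVP in the gas phase that comes to 29.0 kcal/mol. The blind forecast of 28.0 kcal/mol for the barrier in electronic energy above the minimum at the reactant end of the path at ωB97M-V/def2-TZVP//B3LYP-D3(BJ)/def2-SVP in the gas phase came out 1.0 kcal/mol too low, which counts as a hit. Beside that barrier stands a 0.1 kcal/mol reaction energy in electronic energy between the minima at the two ends of the path at ωB97M-V/def2-TZVP//B3LYP-D3(BJ)/def2-SVP in the gas phase.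

The geometry of the breaking bond comes next. The optimised structures have a C1-C6 distance of 1.56 Å at the reactant end of the path and a C1-C6 distance of 2.11 Å at the transition state. The forecast of 2.08 Å for C1-C6 came out 0.03 Å too short, which counts as a hit.

The electronic description of the same points needs its own convention: bond orders are Wiberg bond orders in the IAO basis and charges are IAO charges, at B3LYP-D3(BJ)/def2-SVP. The carbonyl carbon carries 0.38 e on C1 at the reactant end of the path and 0.39 e on C1 at the transition state. The methylene carbon carries -0.30 e on C6 at the reactant end of the path and -0.37 e on C6 at the transition state.

The bond orders then address the look of the saddle point. The breaking bond appears as C1-C6 with a bond order of 0.45. C1-C6 has covered 55% of the way to its product bond order. The rest of the framework shows C1-C4 with a bond order of 1.33, C7-C6 with a bond order of 1.34 and C4-C7 with a bond order of 1.42. The blind forecast that the transition state would be central holds: the transition state is central.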